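The methyl member: `C[C:9]#[N+:1][S-:7].COC(=O)O[CH:2]=[C:4](C)C>>COC(=O)O[C@@H:2]1[C:9](C)=[N:1][S:7][C:4]1(C)C`. The difluoromethyl member: `FC(F)[C:9]#[N+:1][S-:7].COC(=O)O[CH:2]=[C:4](C)C>>COC(=O)O[C@@H:2]1[C:9](C(F)F)=[N:1][S:7][C:4]1(C)C`. Each of the two reactions drawn here, read from left to right, is a 1,3-dipolar cycloaddition of a nitrile sulfide to an alkene.

Both members use the same alkene, `COC(=O)O[CH:2]=[C:4](C)C`. Its carbon C2 carries one hydrogen and the oxygen of a methyl carbonate group, and its carbon C4 carries two methyl groups. Both members also bring to this alkene a nitrile sulfide, a chain of three atoms, C9, N1 and S7, with a triple bond between C9 and N1, a positive charge on N1 and a negative charge on S7.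

Two bonds form in each reaction: C9-C2 and S7-C4. No bond breaks as drawn. C2-C4 drops to a single bond, and C9-N1, drawn triple in the reactant, is drawn double in the product.

The one change between the members is the group on C9: a methyl group in the methyl member, a difluoromethyl group in the difluoromethyl member. This group sits directly on a reacting atom, the carbon that takes on the new bond to C2. In the difluoromethyl group, the carbon attached to C9 bears one hydrogen and two fluorine atoms.

Each product holds a five-membered ring. Starting from C2, the ring runs through C9, N1, S7 and C4 and back to C2. The carbonate group stays on C2, the two methyl groups stay on C4, and the varied group stays on C9.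

Which barrier is the lower is said only for gaps over 1.0 kcal/mol; the energies at both levels rest on the geometries optimised at B3LYP-D3(BJ)/def2-SVP; both members' barriers are counted from the separated molecules; electronic energy and the gas phase hold for every barrier here. For the methyl member the barrier at B3LYP/def2-SVP is 18.2 kcal/mol, for the difluoromethyl member it is 13.5 kcal/mol, a gap of 4.7 kcal/mol with the difluoromethyl member as the lower. The methyl member's barrier stands at 8.1 kcal/mol and the difluoromethyl member's at 3.1 kcal/mol at B3LYP-D3(BJ)/def2-SVP: the two lie 5.0 kcal/mol apart, and the difluoromethyl member has the lower barrier. Set against B3LYP/def2-SVP, B3LYP-D3(BJ)/def2-SVP moves the methyl member's barrier by -10.1 kcal/mol and the difluoromethyl member's by -10.4 kcal/mol; the gap, the difluoromethyl member's barrier less the methyl member's, goes from -4.7 kcal/mol to -5.0 kcal/mol: a move of 0.3 kcal/mol. With 522 pairs of 364 reactions of this class counted, the same change of level moves a barrier by 9.3 kcal/mol in the median and a pair's gap by 0.6 kcal/mol, sizes without sign; eight of ten gaps move by 1.8 kcal/mol or less; of the 317 pairs whose gap is called at B3LYP/def2-SVP, the order is kept at B3LYP-D3(BJ)/def2-SVP by 227, turned round by 8 and too close to call for 82; the count holds this pair too. Turning to a further pair of the class, what the gap is at B3LYP/def2-SVP serves as the estimate at B3LYP-D3(BJ)/def2-SVP, and 1.8 kcal/mol is what eight of ten keep within; a barrier by itself moves by 9.3 kcal/mol in the median, at least twice as far as a gap (0.6 kcal/mol); how true either level is lies outside these numbers. This pair's own move of the gap, 0.3 kcal/mol, lies within the 1.8 kcal/mol of eight in ten; the difluoromethyl member has the lower barrier at B3LYP/def2-SVP and at B3LYP-D3(BJ)/def2-SVP alike: the order holds.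

How often such an estimate holds was counted on some computed cases of the class; for further cases it may hold less often.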